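I start from what is drawn. One partner is `CC(=O)C(=O)O[C-:3]=[NH2+:6]`, the other is `[H][H]`. The product is `CC(=O)C(=O)O[CH2:3][NH2:6]`.

I look at C3. It carries a formal negative charge. It has two neighbours. One is the oxygen of an ester group, and behind that oxygen sit two carbonyl groups in a row, closed by a methyl group. The other neighbour is N6, drawn with a double bond to C3, a formal positive charge and two hydrogens of its own. C3 itself bears no hydrogen.

The other partner is as plain as a molecule gets: Ha and Hb, joined by one bond.

Now the product. C3 holds both Ha and Hb. N6 is a neutral amino group. The formal charges are gone.

I list the changes. C3-Ha forms. C3-Hb forms. Ha-Hb breaks. C3-N6 drops to a single bond. The ester oxygen, the two carbonyl groups and the methyl group are drawn alike on both sides.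

The reacting atoms are C3, Ha and Hb, so at the transition state they make a ring of three atoms.

What is open? Where on the path does the transition state lie? Do the three bonds change in one go or in separate stages? How far has each bond come at the top? How high is the top?

I need two conventions in place. On bonds, by bond order is meant the Wiberg bond order in the IAO basis. On energies, what follows is electronic energy at B3LYP-D3(BJ)/def2-SVP in the gas phase wherever nothing else is named, with each barrier counted from the complex of the two partners.

I walk from the reactant end. My stop in the middle of the stretch is for the two hydrogens and their distances to C3. There the calculation finds that at 50% of the stretch of the path in which the bonds change the electronic energy at B3LYP-D3(BJ)/def2-SVP in the gas phase is 26.9 kcal/mol above the complex of the two partners, with C3-Ha at 1.36 Å (bond order 0.38), C3-Hb at 1.95 Å (0.30), Ha-Hb at 0.87 Å (0.57).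

Next I want the top itself. Where is it? In the computed path, the transition state lies at 67% of the stretch of the path in which the bonds change. Judged by how far the bond changes have come, the transition state is late.

How do the bonds stand relative to each other there? I take the hydrogen-hydrogen bond against each carbon-hydrogen bond in turn. For one pair, at the transition state, Ha-Hb and C3-Ha are about equally far along. For the other pair, Ha-Hb is further along than C3-Hb at the transition state.

Is there any pause on the way? On that point, along the path the bonds change in one stage.

Now the height. The climb comes out as a 33.5 kcal/mol barrier in electronic energy above the complex of the two partners at B3LYP-D3(BJ)/def2-SVP in the gas phase. On the same geometries, the second method has a 40.1 kcal/mol barrier in electronic energy above the complex of the two partners at ωB97M-V/def2-TZVP//B3LYP-D3(BJ)/def2-SVP in the gas phase.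

I go on past the top to the product end of the stretch. What I look at is the Ha-Hb distance and how each hydrogen sits at C3. At this end of the computed path, at 99% of the stretch of the path in which the bonds change the electronic energy at B3LYP-D3(BJ)/def2-SVP in the gas phase is 1.5 kcal/mol above the complex of the two partners, with C3-Ha at 1.09 Å (bond order 0.91), C3-Hb at 1.43 Å (0.83), Ha-Hb at 1.49 Å (0.01).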